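Two ring bonds have to break in `C[C@:1]1(C2CCC2)[CH2:9][C:2](=O)[O:5]1`, and the two ring bonds that remain become double bonds. The ring of this structure has four members. Going round it, the atoms are C1, C9, C2 and O5; C1 also carries a methyl group and a cyclobutyl group, and C2 carries a carbonyl oxygen. Two opposite pairs of ring bonds are on offer, and each pair gives a path.

The loss of carbon dioxide path is drawn as `C[C@:1]1(C2CCC2)[CH2:9][C:2](=O)[O:5]1>>C[C:1](C1CCC1)=[CH2:9].O=[C:2]=[O:5]`. Here C9-C2 and C1-O5 break, while C9-C1 rises to a double bond and O5-C2 rises to a double bond. Carbon dioxide carries away C2, O5 and the carbonyl oxygen, and C1 stays bound to C9 in `C=C(C)C1CCC1`.

The loss of a ketene path is drawn as `C[C@:1]1(C2CCC2)[CH2:9][C:2](=O)[O:5]1>>C[C:1](C1CCC1)=[O:5].O=[C:2]=[CH2:9]`. Here C9-C1 and O5-C2 break, while C9-C2 rises to a double bond and C1-O5 rises to a double bond. The ketene `[CH2:9]=[C:2]=O` carries away C9, C2 and the carbonyl oxygen, and C1 stays bound to O5 in `CC(=O)C1CCC1`.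

Three questions are open for this fork. Which bond of each breaking pair has come further at the transition state? How high does each barrier stand? What charges do the ring atoms carry at the two transition states? The bond orders are of Wiberg's kind, in the IAO basis and the charges are IAO charges, at B3LYP-D3(BJ)/def2-SVP.

Take the loss of carbon dioxide path, with C9-C2 and C1-O5 as its breaking pair. C9-C2 has covered 36% of the way to its product bond order at the transition state of the loss of carbon dioxide path, and C1-O5 has covered 83% of the way to its product bond order. Set side by side, at the transition state of the loss of carbon dioxide path, C9-C2 is less advanced than C1-O5.

The other pair belongs to the loss of a ketene path. C9-C1 has covered 69% of the way to its product bond order at the transition state of the loss of a ketene path, and O5-C2 has covered 45% of the way to its product bond order. Set side by side, C9-C1 is further along than O5-C2 at the transition state of the loss of a ketene path. As for the place of the saddle point along each path, the transition state is central in both paths.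

Now the heights. The level is ωB97M-V/def2-TZVP//B3LYP-D3(BJ)/def2-SVP in the gas phase and the energies are given in electronic energy, unless something else is named; a barrier is counted from the reactant at its lowest located minimum. For the two paths out of `C[C@]1(C2CCC2)CC(=O)O1`, from the loss of carbon dioxide path to the loss of a ketene path the barrier in electronic energy above the reactant at its lowest located minimum at ωB97M-V/def2-TZVP//B3LYP-D3(BJ)/def2-SVP in the gas phase goes up by 20.2 kcal/mol, from 36.5 kcal/mol to 56.7 kcal/mol. On these barriers, the loss of carbon dioxide path is favoured over the loss of a ketene path, of the paths computed. Beside them stands a second pair of barrier values. The barrier in electronic energy above the reactant at its lowest located minimum at B3LYP-D3(BJ)/def2-SVP in the gas phase on the loss of a ketene path, 52.3 kcal/mol, is higher than that on the loss of carbon dioxide path, 31.7 kcal/mol. Turning from the saddle points to the end points of the two paths, the reaction energy in electronic energy between the separate, relaxed molecules of the two sides at ωB97M-V/def2-TZVP//B3LYP-D3(BJ)/def2-SVP in the gas phase on the loss of carbon dioxide path, -4.1 kcal/mol, is lower than that on the loss of a ketene path, 30.2 kcal/mol.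

What do the ring atoms carry at the two transition states? C9 ends in a carbon-carbon double bond on either path, and C1 holds its methyl and cyclobutyl groups on either path. At these two carbons, the charge on C9 at the transition state of the loss of a ketene path, -0.48 e, is more negative than that at the transition state of the loss of carbon dioxide path, -0.37 e, and the charge on C1 at the transition state of the loss of a ketene path, 0.37 e, is more positive than that at the transition state of the loss of carbon dioxide path, 0.27 e. The remaining ring carbon is C2, which stays bound to the carbonyl oxygen throughout: the charge on C2 at the transition state of the loss of a ketene path, 0.45 e, is more negative than that at the transition state of the loss of carbon dioxide path, 0.57 e. O5 is the one oxygen in the ring, and it parts from C1 on the loss of carbon dioxide path and from C2 on the loss of a ketene path. The charge on O5 at the transition state of the loss of a ketene path, -0.37 e, is more positive than that at the transition state of the loss of carbon dioxide path, -0.56 e. Does the charge on O5 at the transition state go along with the barrier here? In this pair the lower barrier in electronic energy above the reactant at its lowest located minimum at ωB97M-V/def2-TZVP//B3LYP-D3(BJ)/def2-SVP in the gas phase goes with the more negative charge on O5 at the transition state.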